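The bonds to be made and broken stand in the reaction `C[NH:5][N:2](C)[CH2:3][CH:4]=O>>C[N:2]=[CH2:3].C[NH:5][CH:4]=O`: N5-C4 forms, while C3-C4 and N2-N5 break. By its class are meant the steps of two public data sets, computed anew, that share its pattern of bonds formed, broken and changed in order between the same elements. The reactant `C[NH:5][N:2](C)[CH2:3][CH:4]=O` is a single open-chain molecule, a hydrazine that also carries an aldehyde group. Its backbone runs from N5 through N2 and C3 to C4. N5 is a secondary nitrogen: it bears a methyl group, one hydrogen and N2. N2 is a tertiary nitrogen: it bears a methyl group, N5 and C3, and it has no hydrogen. C3 is a methylene carbon that stands between N2 and C4. C4 is the aldehyde carbon, with one hydrogen and a doubly bonded oxygen. No atom carries a formal charge as drawn, in the reactant or in the products. The step joins the two ends of the backbone, N5 and C4, which are separated by two atoms in the reactant. At the saddle point N5, N2, C3 and C4 form a ring of four atoms. Two bonds break and one forms, so one molecule gives two. The new links are these: in the imine `[CH2:3]=[N:2]C`, N2-C3 rises to a double bond, and in the formamide `C[NH:5][CH:4]=O`, the new bond N5-C4 joins the nitrogen that keeps its methyl group and hydrogen to the carbon that keeps its hydrogen and oxygen. Geometries from B3LYP-D3(BJ)/def2-SVP; on them electronic energies in the gas phase, barriers from the minimum at the reactant end of the path. From B3LYP/def2-SVP to B3LYP-D3(BJ)/def2-SVP this step's barrier goes from 55.0 kcal/mol to 54.5 kcal/mol: by -0.5 kcal/mol. The 48 steps of its class computed alike show -0.7 kcal/mol in the median for that change, eight of ten between -1.4 kcal/mol and 0.0 kcal/mol: this step lies inside that span. In eight of ten or more of these steps the class's median, added to the barrier at B3LYP/def2-SVP, gave the barrier at B3LYP-D3(BJ)/def2-SVP to within 0.7 kcal/mol: on a next step of the class computed alike allow for that much. This step's own sum, 54.3 kcal/mol, misses its barrier at B3LYP-D3(BJ)/def2-SVP by 0.2 kcal/mol: within the allowance; taken as it is, the barrier at B3LYP/def2-SVP misses that at B3LYP-D3(BJ)/def2-SVP by 0.5 kcal/mol; this step is itself among the 48 steps counted.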